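In `C[B:1](C)[C@@H:7]1[CH:5]=[CH:3][CH:2]=[C:4]1F>>C[B:1](C)[C@:4]1(F)[CH:7]=[CH:5][CH:3]=[CH:2]1`, B1-C4 has to be made and B1-C7 has to be broken. The step drawn here, read from left to right, is a [1,5]-sigmatropic shift of a boryl group around a cyclopentadiene ring. The reactant is a cyclopentadiene ring of five carbons with a dimethylboryl group and a fluorine on it. B1 bears two methyl groups and is bonded to the ring through C7. C7 is the one saturated ring carbon: besides the bond to B1, it has one hydrogen and single bonds to its ring neighbours C4 and C5. The reactant is drawn with a defined stereocentre at C7. The other four ring atoms make up the diene: C5 is double-bonded to C3, C3 is singly bonded to C2, and C2 is double-bonded to C4. C4 carries the fluorine and no hydrogen, and it is a direct neighbour of C7. The boron thus has to pass from one ring carbon to the next, and the carbon that receives it is the one bearing fluorine. C7 keeps its hydrogen and C4 keeps its fluorine. Four ring bonds change in the same step. C7-C5 rises to a double bond and C2-C3 rises to a double bond. C4-C2 drops to a single bond and C3-C5 drops to a single bond. In the product `C[B:1](C)[C:4]1(F)[CH:7]=[CH:5][CH:3]=[CH:2]1`, C4 is the saturated ring carbon, bearing both the fluorine and B1, and the new diene runs through C7, C5, C3 and C2. The two ring arms on C4 are identical, and C4 is no stereocentre. Counted from the reactant at its lowest located minimum: electronic energies, gas phase, geometries from B3LYP-D3(BJ)/def2-SVP throughout. 10.6 kcal/mol at M06-2X/def2-TZVP, 11.4 kcal/mol at ωB97M-V/def2-TZVP: this step's barrier moves by +0.8 kcal/mol between the two. Over 44 steps of the class, computed alike, that change has a median of +0.6 kcal/mol; its middle eight tenths run from 0.0 kcal/mol to +0.9 kcal/mol: this step lies inside that span. In eight of ten or more of these steps the class's median, added to the barrier at M06-2X/def2-TZVP, gave the barrier at ωB97M-V/def2-TZVP to within 0.6 kcal/mol: on a next step of the class computed alike allow for that much. For this step too the sum came within the allowance: 11.2 kcal/mol, 0.2 kcal/mol from its barrier at ωB97M-V/def2-TZVP; without the median added the miss is 0.8 kcal/mol; this step is one of the 44 steps counted.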